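`C[Si-:8](C)[S@H+:1]C1(c2ccccc2Cl)CC1>>C[SiH:8](C)[S:1]C1(c2ccccc2Cl)CC1`

`C[Si-:8](C)[S@H+:1]C1(c2cccc(Cl)c2)CC1>>C[SiH:8](C)[S:1]C1(c2cccc(Cl)c2)CC1`

As drawn, from left to right, either reaction is a shift of a hydrogen from sulfur to silicon in the Lewis adduct of a silylene with a single thiol molecule, the second half of the insertion into the S-H bond, computed in the gas phase.

The single change between the two structures is the position of one chlorine atom on the benzene ring: the 2-chlorophenyl member carries it on the ring carbon adjacent to the point of attachment, the 3-chlorophenyl member on the next ring carbon along. Each reactant has a silicon atom, Si8, with two methyl groups and a formal negative charge, bonded to a sulfur atom, S1, with a formal positive charge. S1 also carries the hydrogen H1 and a carbon of a cyclopropane ring. That ring has three carbons. The carbon bonded to S1 also bears the chlorophenyl ring. In both members the S1-H1 bond breaks and the Si8-H1 bond forms, and S1 and Si8 stay joined. The chlorine stands on none of these atoms and on no neighbour of them: between S1 and the chlorine-bearing ring carbon lie the cyclopropane carbon and the attachment carbon in the 2-chlorophenyl member, and these and one ring carbon besides in the 3-chlorophenyl member. Each product is neutral: Si8 bears two methyl groups and the former H1, and S1 links it to the cyclopropane carbon that holds the chlorophenyl ring.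

The kind of energy and the level stay the same throughout: electronic energy, at B3LYP-D3(BJ)/def2-SVP; both members' barriers are counted from the reactant at its lowest located minimum; at 1.0 kcal/mol or less a gap counts as too close to call; no structure is optimised anew in the solvent model: the geometries are the gas-phase ones.

The 2-chlorophenyl member comes to a barrier of 12.1 kcal/mol in the gas phase, the 3-chlorophenyl member to one of 10.5 kcal/mol; the gap is 1.6 kcal/mol, and the lower barrier is the 3-chlorophenyl member's.

The 2-chlorophenyl member's barrier stands at 13.3 kcal/mol and the 3-chlorophenyl member's at 12.2 kcal/mol in a conductor-like polarizable continuum model of toluene: the two lie 1.1 kcal/mol apart, and the 3-chlorophenyl member has the lower barrier.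

Going from the gas phase to the conductor-like model of toluene, the barrier of the 2-chlorophenyl member moves by +1.2 kcal/mol, that of the 3-chlorophenyl member by +1.7 kcal/mol; the gap, the 3-chlorophenyl member's barrier less the 2-chlorophenyl member's, goes from -1.6 kcal/mol to -1.1 kcal/mol: a move of 0.5 kcal/mol.

Among 123 counted pairs that 117 reactions of the class form, a single barrier moves by a median of 2.1 kcal/mol, the gap of a pair by a median of 0.2 kcal/mol, signs left aside; eight of ten gaps stay within 0.4 kcal/mol; of the 50 pairs whose gap is called in the gas phase, the order in the conductor-like model of toluene is the same in 43, the reverse in none and too close to call in 7; this pair is one of those counted.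

For a further pair of this class, the estimate of the gap in the conductor-like model of toluene is the gap in the gas phase, to within 0.4 kcal/mol in eight cases of ten; against a gap's 0.2 kcal/mol, a barrier's own median move is 2.1 kcal/mol: twice as much or more; the 0.4 kcal/mol comes from the spread of the gaps' moves and says nothing of the error of the continuum model.

With 0.5 kcal/mol, the move of this pair's gap lies beyond the allowance of 0.4 kcal/mol; the pair's order holds: the 3-chlorophenyl member has the lower barrier in the gas phase and in the conductor-like model of toluene.

How often such an estimate holds was counted on some computed cases of the class; for further cases it may hold less often.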